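Put yourself in the forecaster's seat, with nothing but `O=[C:8]1[O:5][CH2:6]C[NH:9]1>>[H][H].O=[C:8]=[N:9]C[CH:6]=[O:5]` in front of you. The forecaster thought at once of a loss of dihydrogen tied to a ring opening. You can read the bookkeeping off the drawing. The reactant `O=[C:8]1[NH:9]C[CH2:6][O:5]1` is a five-membered ring. H9 sits on N9 and H6 sits on C6. N9-H9 breaks, C6-H6 breaks and C8-O5 breaks, while H9-H6 forms. What is left over is the open chain `O=C=NCC=O` beside `[H][H]`. The reacting atoms make a ring of six at the transition state.

How costly should that be? The forecaster reasoned that two strong bonds to hydrogen would have to stretch before the new bond between the hydrogens pays anything back. It reasoned that the two hydrogens would have to approach each other while still attached to atoms kept apart by the ring. The forecaster judged that the products would lie above the reactant in energy, and it concluded that the transition state would come late. From there it expected the distance between the two hydrogens to be close to that of the free molecule. It expected the bond from nitrogen to hydrogen to be stretched beyond a normal bond yet still within reach of a weak interaction. The barrier, it thought, would be a costly one.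

Now to the calculation, geometry before energy. Where do the two hydrogens stand? The optimised saddle point has H9-H6 at 0.96 Å at the transition state, against H9-H6 at 0.76 Å at the product end of the path. On that distance, the blind forecast of 0.95 Å for H9-H6 at the transition state was 0.01 Å too short, which counts as a hit. Next, look at the nitrogen end. The bond starts with N9-H9 at 1.01 Å at the reactant end of the path, and the saddle point shows N9-H9 at 1.52 Å at the transition state. The forecast of 1.40 Å for N9-H9 was 0.12 Å too short, which counts as a hit. The other two breaking bonds appear there with C6-H6 at 1.59 Å and C8-O5 at 1.67 Å. The vibration that carries the molecule over the top has a single imaginary frequency of 1318i cm-1, and N9-H9 makes up 38% of the stretching of the four forming and breaking bonds in the imaginary mode.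

What does the climb cost? A word on conventions: the level is ωB97M-V/def2-TZVP//B3LYP-D3(BJ)/def2-SVP in the gas phase and the energies are given in electronic energy, unless something else is named; a barrier is counted from the minimum at the reactant end of the path. The computed result is a 94.7 kcal/mol barrier in electronic energy above the minimum at the reactant end of the path at ωB97M-V/def2-TZVP//B3LYP-D3(BJ)/def2-SVP in the gas phase. For the height, then, the blind forecast of 74.0 kcal/mol for the barrier in electronic energy above the minimum at the reactant end of the path at ωB97M-V/def2-TZVP//B3LYP-D3(BJ)/def2-SVP in the gas phase was 20.7 kcal/mol too low.

How far along are the bonds at the top? You need one more convention here: charges are IAO charges and bond orders are Wiberg bond orders in the IAO basis, at B3LYP-D3(BJ)/def2-SVP. In the calculation N9-H9 has covered 64% of the way to its product bond order at the transition state, and C6-H6 has covered 61% of the way to its product bond order. For the new bond, H9-H6 has covered 49% of the way to its product bond order, and for the ring bond, C8-O5 has covered 43% of the way to its product bond order. The overall measure is that on average the four forming and breaking bonds stand at 54% of their change in bond order. As to where the saddle point lies on the path, the blind forecast that the transition state would be late does not hold: the transition state is central.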